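`CC(C)[C:7]#[N+:4][O-:9].C/[CH:6]=[CH:3]/C>>CC(C)[C:7]1=[N:4][O:9][C@H:3](C)[C@H:6]1C`

`CC(C)[C:7]#[N+:4][O-:9].C/[CH:3]=[CH:6]/[N+](=O)[O-]>>CC(C)[C:7]1=[N:4][O:9][C@H:3](C)[C@H:6]1[N+](=O)[O-]`

The two reactions drawn here belong to one class: read from left to right, each is a 1,3-dipolar cycloaddition of a nitrile oxide to an alkene.

One group separates the two drawings: the methyl group on C6 in the methyl member is a nitro group in the nitro member. The rest is shared. Both reactions start from one nitrile oxide, with an isopropyl group on C7 and the chain C7, N4, O9, carrying a formal plus on N4 and a formal minus on O9. The partner in the methyl member is a trans butene, with one methyl group on C3 and one on C6. The partner in the nitro member is a trans nitroalkene, with a methyl group on C3 and the nitro group on C6. In both reactions two bonds form, C7-C6 and O9-C3, and no bond is drawn as breaking. C6-C3 drops to a single bond, and C7-N4, drawn triple in the nitrile oxide, is drawn double in the product. The changed group stands directly on C6, an atom that gains a bond. Each product is an isoxazoline, a ring of five atoms running C7, N4, O9, C3, C6, with the isopropyl group on C7, a methyl group on C3, and on C6 the group that names its member.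

One set of geometries, from B3LYP-D3(BJ)/def2-SVP, serves both levels; every barrier below is an electronic energy in the gas phase; both members' barriers are counted from the separated molecules; gaps of 1.0 kcal/mol or less are left uncalled.

At M06-2X/def2-TZVP the barrier is 17.7 kcal/mol for the methyl member and 11.6 kcal/mol for the nitro member: the nitro member has the lower one, by 6.1 kcal/mol.

At ωB97M-V/def2-TZVP, the methyl member has a barrier of 14.6 kcal/mol and the nitro member one of 8.7 kcal/mol; the gap is 5.9 kcal/mol, and the lower barrier is the nitro member's.

Going from M06-2X/def2-TZVP to ωB97M-V/def2-TZVP, the barrier of the methyl member moves by -3.1 kcal/mol, that of the nitro member by -2.9 kcal/mol: the gap (the nitro member's barrier less the methyl member's) goes from -6.1 kcal/mol to -5.9 kcal/mol and so moves by 0.2 kcal/mol.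

With 865 pairs of 961 reactions of this class counted, a barrier's move has a median size of 3.1 kcal/mol, a gap's move one of 0.2 kcal/mol, and eight of ten gaps move by no more than 0.6 kcal/mol; the order that is called at M06-2X/def2-TZVP, in 479 pairs, stands at ωB97M-V/def2-TZVP in 462, is turned round in none and is too close to call in 17; this pair is one of those counted.

With a further pair of the class in view, the gap at ωB97M-V/def2-TZVP is estimated as the gap at M06-2X/def2-TZVP, plus or minus 0.6 kcal/mol in eight cases of ten; a barrier by itself moves by 3.1 kcal/mol in the median, at least twice as far as a gap (0.2 kcal/mol); how true either level is lies outside these numbers.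

Here the gap moves by 0.2 kcal/mol and so lies within the 0.6 kcal/mol that eight of ten keep; the nitro member has the lower barrier at M06-2X/def2-TZVP and at ωB97M-V/def2-TZVP alike: the order holds.

How often such an estimate holds was counted on some computed cases of the class; for further cases it may hold less often.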